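Which bonds have to be made and broken in `[CH:4]#[N+:3][CH2-:5].COC(=O)O[C:7]1=[CH:9]CCCC1>>COC(=O)O[C@:7]12CCCC[C@H:9]1[CH:4]=[N:3][CH2:5]2`? C4-C9 and C5-C7 form, no bond is drawn as broken outright, and C9-C7 drops to a single bond.

The step drawn here, read from left to right, is a 1,3-dipolar cycloaddition of a nitrile ylide to an alkene.

What are the two molecules? The nitrile ylide `[CH:4]#[N+:3][CH2-:5]` has a terminal carbon, C4, bearing one hydrogen and triply bonded to N3. N3 carries the formal positive charge and is joined to C5, a methylene carbon with the formal negative charge. The partner `COC(=O)O[C:7]1=[CH:9]CCCC1` is a cyclohexene with its ring double bond between C7 and C9. C7 bears the oxygen of a methyl carbonate group, and C9 bears one hydrogen.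

Which end of the ylide meets which alkene carbon? C4 joins C9, the carbon with the hydrogen, and C5 joins C7, the carbon with the carbonate oxygen.

What is new in the product `COC(=O)O[C@:7]12CCCC[C@H:9]1[CH:4]=[N:3][CH2:5]2`? A five-membered ring of C4, N3, C5, C7 and C9 now shares C7 and C9 with the six-membered ring. C4 is doubly bonded to N3, and the formal charges are gone. C7 now bears C5 beside its carbonate oxygen.

Counted from the separated molecules: electronic energies, gas phase, geometries from B3LYP-D3(BJ)/def2-SVP throughout.

At M06-2X/def2-TZVP this step's barrier is 13.2 kcal/mol, at ωB97M-V/def2-TZVP 12.3 kcal/mol: a move by -0.9 kcal/mol.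

Computed alike, 250 steps of its class show a median move of -0.2 kcal/mol; the middle eight tenths reach from -0.5 kcal/mol to +0.1 kcal/mol: this step lies under the lower end of that span.

Little comes from the class's median move, -0.2 kcal/mol, so look to the allowance; for a next step computed alike expect the barrier at ωB97M-V/def2-TZVP within 0.3 kcal/mol of its barrier at M06-2X/def2-TZVP plus the class's median: it held in eight of ten or more of these steps.

Taken as it is, this step's barrier at M06-2X/def2-TZVP misses the one at ωB97M-V/def2-TZVP by 0.9 kcal/mol; with the median added it reads 13.0 kcal/mol and misses by 0.7 kcal/mol: outside the allowance.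

This step is not among the 250 steps counted.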